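`C[c:1]1o[c:2](C)[cH:5][cH:4]1.COCC[CH:6]=[O:9]`

Both reactions start from one furan, `C[c:1]1o[c:2](C)[cH:5][cH:4]1`, whose ring carbons C1 and C2 each carry a methyl group and flank the ring oxygen. Its partner is an aldehyde, with C6 as the carbonyl carbon and O9 as the carbonyl oxygen. The methoxymethyl member is drawn as `C[c:1]1o[c:2](C)[cH:5][cH:4]1.COCC[CH:6]=[O:9]>>COCC[C@@H:6]1[C@@:1]2(C)O[C@:2](C)([CH:5]=[CH:4]2)[O:9]1`. C1-C6 and C2-O9 form in the same step. In the product C4-C5 rises to a double bond and C6-O9 drops to a single bond.

The one change lies in the aldehyde. The methylene next to C6 carries a methoxymethyl group in `COCC[CH:6]=[O:9]` and an oxazol-2-yl group in `c1coc(C[CH:6]=[O:9])n1`. The varied group therefore stands one carbon away from C6 and on no reacting atom.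

The forecaster reasoned that the barrier would depend mainly on how electrophilic C6 would be toward the furan. It reasoned that the oxazol-2-yl ring should drain electron density from C6 through the methylene. The forecaster pictured the flat ring lying along the furan, and it thought that dispersion would give a stabilization beyond anything the ether tail could offer. It concluded that the oxazol-2-yl member should have the lower barrier. It judged that the intervening methylene would keep the gap limited.

Here the level is ωB97M-V/def2-TZVP//B3LYP-D3(BJ)/def2-SVP in the gas phase, energies are told in electronic energy and a barrier is measured from the separated molecules, save where something else is named. On the direction of the effect, the blind forecast that the oxazol-2-yl member would have the lower barrier holds: the barrier in electronic energy above the separated molecules at ωB97M-V/def2-TZVP//B3LYP-D3(BJ)/def2-SVP in the gas phase for the methoxymethyl member, 22.8 kcal/mol, is higher than that for the oxazol-2-yl member, 18.6 kcal/mol. On its size, the blind forecast of 1.5 kcal/mol for the gap by which the oxazol-2-yl member would lie below the other, both barriers taken in electronic energy above the separated molecules at ωB97M-V/def2-TZVP//B3LYP-D3(BJ)/def2-SVP in the gas phase, came out 2.7 kcal/mol too small. From one member to the other, the barrier in electronic energy above the separated molecules at ωB97M-V/def2-TZVP//B3LYP-D3(BJ)/def2-SVP in the gas phase of the oxazol-2-yl member lies 4.2 kcal/mol below that of the methoxymethyl member.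

Each transition state has the endo shape, and its reacting atoms form a ring of six atoms. Bond orders are Wiberg bond orders in the IAO basis and charges are IAO charges, at B3LYP-D3(BJ)/def2-SVP. The varied group stands one carbon from C6. The next bond to ask about is C1-C6, with C2-O9 beside it. At the transition state of the methoxymethyl member, C2-O9 is less advanced than C1-C6, and at the transition state of the oxazol-2-yl member, C2-O9 is less advanced than C1-C6. Along the path, the transition state is central in both members. For the reacting atoms and the two forming bonds, the two members are about the same in the mean share of their change in bond order that the two forming bonds have made, the charge on C1, the charge on C2, the charge on C6, the charge on O9 and the synchronicity, all at the transition state.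

The step ends at `COCC[C@H]1O[C@@]2(C)C=C[C@]1(C)O2` in one member and `C[C@]12C=C[C@](C)(O1)[C@@H](Cc1ncco1)O2` in the other. For these end points, the reaction energy in electronic energy between the separate, relaxed molecules of the two sides at ωB97M-V/def2-TZVP//B3LYP-D3(BJ)/def2-SVP in the gas phase for the methoxymethyl member, -1.6 kcal/mol, is higher than that for the oxazol-2-yl member, -4.6 kcal/mol. One comparison remains, at the method that supplied the geometries: the barrier in electronic energy above the separated molecules at B3LYP-D3(BJ)/def2-SVP in the gas phase for the methoxymethyl member, 21.9 kcal/mol, is higher than that for the oxazol-2-yl member, 16.9 kcal/mol.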